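Question: for the ring closure `C/[N:8]=[C:2](C)\[C:1](N)=[CH:6]/N>>C[N:8]1[C:2](C)=[C:1](N)[C@@H:6]1N`, how high is the barrier at each level of theory applied to the same saddle point, and how large is each shift against the level of the geometry?

Answer. Start with the groups on the reacting atoms of `C/[N:8]=[C:2](C)\[C:1](N)=[CH:6]/N`. N8 is an imine nitrogen that carries a methyl group. Its partner in the double bond, C2, carries another methyl group and is joined to C1. C1 bears an amino group and is doubly bonded to C6, and C6 holds one hydrogen and a second amino group. N8, C2, C1 and C6 therefore make a chain of four atoms with a double bond at each end and a single bond in the middle.

In the product `C[N:8]1[C:2](C)=[C:1](N)[C@@H:6]1N` the two ends of this chain are joined. C6-N8 forms. C1-C6 drops to a single bond, C1-C2 rises to a double bond, and C2-N8 drops to a single bond. C6 becomes a stereocentre that still holds its amino group and its hydrogen. At the saddle point the reacting atoms form a ring of four atoms.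

The saddle point and the minima on both sides of it were optimised at B3LYP-D3(BJ)/def2-SVP; every other level is a single point on those geometries. On the convention for the energies, barriers are counted from the minimum at the reactant end of the path; unless something else is named they are given in electronic energy, in the gas phase, at B3LYP-D3(BJ)/def2-SVP.

How high is the barrier at the level of the geometry, and what does the step cost between its two minima? The closure has a barrier in electronic energy above the minimum at the reactant end of the path at B3LYP-D3(BJ)/def2-SVP in the gas phase that comes to 53.9 kcal/mol. The product end lies at a reaction energy in electronic energy between the minima at the two ends of the path at B3LYP-D3(BJ)/def2-SVP in the gas phase that comes to 14.2 kcal/mol.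

What do the same geometries give when the dispersion term is left out? The single points yield a barrier in electronic energy above the minimum at the reactant end of the path at B3LYP/def2-SVP//B3LYP-D3(BJ)/def2-SVP in the gas phase that comes to 53.5 kcal/mol. As for the shift, in electronic energy in the gas phase, the change from B3LYP-D3(BJ)/def2-SVP to B3LYP/def2-SVP//B3LYP-D3(BJ)/def2-SVP moves the barrier, counted from the minimum at the reactant end of the path, by 0.4 kcal/mol, which counts as about the same. Between the two minima this level has a reaction energy in electronic energy between the minima at the two ends of the path at B3LYP/def2-SVP//B3LYP-D3(BJ)/def2-SVP in the gas phase that comes to 12.9 kcal/mol.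

Next comes the first of the two levels with the triple-zeta basis set. Here the closure shows a barrier in electronic energy above the minimum at the reactant end of the path at M06-2X/def2-TZVP//B3LYP-D3(BJ)/def2-SVP in the gas phase that comes to 60.0 kcal/mol. Against the level of the geometry, in electronic energy in the gas phase, the change from B3LYP-D3(BJ)/def2-SVP to M06-2X/def2-TZVP//B3LYP-D3(BJ)/def2-SVP raises the barrier, counted from the minimum at the reactant end of the path, by 6.2 kcal/mol. The step itself comes with a reaction energy in electronic energy between the minima at the two ends of the path at M06-2X/def2-TZVP//B3LYP-D3(BJ)/def2-SVP in the gas phase that comes to 12.9 kcal/mol.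

What does the remaining level give? The calculation finds a barrier in electronic energy above the minimum at the reactant end of the path at ωB97M-V/def2-TZVP//B3LYP-D3(BJ)/def2-SVP in the gas phase that comes to 57.8 kcal/mol. The two minima are separated by a reaction energy in electronic energy between the minima at the two ends of the path at ωB97M-V/def2-TZVP//B3LYP-D3(BJ)/def2-SVP in the gas phase that comes to 11.7 kcal/mol. For the shift, in electronic energy in the gas phase, the change from B3LYP-D3(BJ)/def2-SVP to ωB97M-V/def2-TZVP//B3LYP-D3(BJ)/def2-SVP raises the barrier, counted from the minimum at the reactant end of the path, by 3.9 kcal/mol.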